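Draw the two molecules and look at what hangs on the reacting atoms. In `C/[N+:2]([CH2-:7])=[CH:9]/[C:4](C)=O` the nitrogen N2 carries a methyl group and a formal positive charge, and two carbons stand on it. C9 bears one hydrogen and an acetyl group, whose carbonyl carbon is C4. C7 is a bare methylene end with a formal negative charge as drawn. In `CO/[CH:1]=[CH:5]/C` the alkene carbon C1 bears a methoxy group and C5 bears a methyl group.

Two new carbon-carbon bonds must form, and the ends can be paired in two ways. Path 3 and path 4 make C9-C1 and C7-C5, as drawn in `C/[N+:2]([CH2-:7])=[CH:9]/[C:4](C)=O.CO/[CH:1]=[CH:5]/C>>CO[C@@H:1]1[C@H:9]([C:4](C)=O)[N:2](C)[CH2:7][C@H:5]1C`. Path 1 and path 2 make C9-C5 and C7-C1, as drawn in `C/[N+:2]([CH2-:7])=[CH:9]/[C:4](C)=O.CO/[CH:1]=[CH:5]/C>>CO[C@@H:1]1[CH2:7][N:2](C)[C@@H:9]([C:4](C)=O)[C@H:5]1C`. On all four paths C1-C5 and N2-C9 drop to single bonds, and each product has a five-membered ring that contains the nitrogen. Each pairing comes in two shapes. Path 1 and path 3 pass through an endo transition state, and path 2 and path 4 through an exo one, with the methyl on the alkene as the reference group. The acetyl group is s-cis in all four. The products are `CO[C@H]1[C@H](C)CN(C)[C@H]1C(C)=O` from path 3, `CO[C@@H]1CN(C)[C@@H](C(C)=O)[C@H]1C` from path 2, `CO[C@@H]1[C@@H](C)CN(C)[C@H]1C(C)=O` from path 4 and `CO[C@@H]1CN(C)[C@H](C(C)=O)[C@H]1C` from path 1.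

The forecaster reasoned that C9, with its acetyl group, would be the electrophilic end and C7 the nucleophilic end, which is probably the wrong way round, as the acetyl group makes C9 enolate-like and leaves C7 iminium-like. It reasoned that the methoxy oxygen would push electron density onto C5. The forecaster expected that C9 with C5 and C7 with C1 would be the matched pairing. On that view, joining C9 to C1 should give mismatched, higher transition states, and the forecaster expected a repulsion between the acetyl oxygen and the methoxy oxygen there. The forecaster expected that exo would lie below endo in each pairing, and that the split between the pairings would be the larger one. The barriers should then rise from path 2 through path 1 and path 4 to path 3.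

Unless something else is named, barriers are counted from the separated molecules and given in electronic energy, in the gas phase, at ωB97M-V/def2-TZVP//B3LYP-D3(BJ)/def2-SVP. On the order of the four paths, the blind forecast that the barriers would rise in the order path 2, path 1, path 4 and path 3 does not hold: in rising order of the barrier in electronic energy above the separated molecules at ωB97M-V/def2-TZVP//B3LYP-D3(BJ)/def2-SVP in the gas phase: path 4, 6.4 kcal/mol; path 3, 8.9 kcal/mol; path 2, 10.2 kcal/mol; path 1, 11.5 kcal/mol.

Now the pair that shares the C9-C1 pairing, one endo and one exo. In the calculation, the barrier in electronic energy above the separated molecules at ωB97M-V/def2-TZVP//B3LYP-D3(BJ)/def2-SVP in the gas phase of path 4 lies 2.5 kcal/mol below that of path 3. For this pair, path 4 is favoured over path 3, of the paths computed.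

Next come the geometries, and one convention goes with them: bond orders are Wiberg bond orders in the IAO basis and charges are IAO charges, at B3LYP-D3(BJ)/def2-SVP. Across the set, the transition state is early in all four paths. The optimised structure of path 3 has 2.77 Å for C9-C1 and 2.03 Å for C7-C5 at the transition state of path 3, and C7-C5 is further along than C9-C1 at the transition state of path 3. Path 2 has 2.63 Å for C9-C5 and 2.11 Å for C7-C1 at the transition state of path 2, and at the transition state of path 2, C9-C5 is less advanced than C7-C1. Path 4 shows 2.64 Å for C9-C1 and 2.11 Å for C7-C5 at the transition state of path 4, and at the transition state of path 4, C7-C5 is further along than C9-C1. Path 1 shows 2.47 Å for C9-C5 and 2.10 Å for C7-C1 at the transition state of path 1, and at the transition state of path 1, C9-C5 is less advanced than C7-C1.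

Now back to the carbon that carries the acetyl group. Path 3 shows a charge of -0.23 e on C9 at the transition state of path 3, and path 2 shows a charge of -0.19 e on C9 at the transition state of path 2. Path 4 comes to a charge of -0.21 e on C9 at the transition state of path 4, and path 1 comes to a charge of -0.16 e on C9 at the transition state of path 1.

Does the charge on C9 at the transition state go along with the barrier?

Among the four paths, in every pair that differs in both, the lower barrier in electronic energy above the separated molecules at ωB97M-V/def2-TZVP//B3LYP-D3(BJ)/def2-SVP in the gas phase goes with the more negative charge on C9 at the transition state; in two further pairs the barrier differs though that charge does not.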